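What does someone see who has only the drawing of `C1CC1/[CH:9]=[CH:7]/COC/[CH:6]=[CH:1]/[CH:2]=[CH2:8]` and of `C1CC1[C@@H:9]1[CH2:8][CH:2]=[CH:1][C@H:6]2COC[C@H:7]21`? The forecaster thought at once of a cycloaddition inside one molecule. On one side stands the four-carbon unit C6, C1, C2, C8. On the other side stands the alkene C7, C9, and C9 carries the cyclopropyl group. A chain of a methylene, the ether oxygen and another methylene joins C6 to C7.

The drawn structures say which bonds must change. C8-C9 forms and closes the six-membered carbon ring of the product. C6-C7 forms and closes the five-membered ring that holds the oxygen. C2-C1 rises to a double bond. C8-C2 drops to a single bond. C1-C6 drops to a single bond, and C9-C7 drops to a single bond.

How high would the climb be? The forecaster reasoned that neither partner carries a polar group that would help the addition. It reasoned that the ether oxygen sits one carbon away from each alkene, and that the cyclopropyl group would push only weakly on C9. The forecaster expected the barrier of an unassisted diene and alkene. It expected the turning of the diene and the folding of the chain to add something to the cost, and it expected the cyclopropyl group to take something away again.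

What of the two new bonds at the saddle point? The forecaster reasoned that the short chain would pull C6 and C7 toward each other, so that this contact should be the tighter of the two. The forecaster thought that C8-C9 would stay wider, since it expected the carbon with the cyclopropyl group to be slower to bond. To the forecaster both gaps lay between the reactant separation and a full bond, so it guessed a transition state in the middle of the path.

Now each point has to be checked against a number, beginning with geometry. The path followed is the cis one. What has to be known of the bond at the open end of the diene is its length at the saddle point, and the optimised structure shows a C8-C9 distance of 2.27 Å at the transition state. On that distance, the forecast of 2.38 Å for C8-C9 is 0.11 Å longer than the calculated value and counts as a hit. The question then passes to the bond that the chain spans, where the same structure has a C6-C7 distance of 2.25 Å. The forecast of 2.20 Å for C6-C7 is 0.05 Å shorter than the calculated value and counts as a hit. Set side by side, C8-C9 at the transition state, 2.27 Å, and C6-C7, 2.25 Å, are about the same. For scale, the finished product has a C8-C9 distance of 1.54 Å at the product end of the path and a C6-C7 distance of 1.55 Å.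

A length alone says nothing about how the electrons have moved, and a second yardstick is needed; by bond order is meant the Wiberg bond order in the IAO basis, by charge the IAO charge, at B3LYP-D3(BJ)/def2-SVP. In the calculation, the bond order of C8-C9 at the transition state, 0.35, and that of C6-C7, 0.34, are about the same. The bonds of the old framework can be asked the same thing: the saddle point carries a C2-C1 bond order of 1.38 at the transition state and a C8-C2 bond order of 1.52. Beside them stand a C1-C6 bond order of 1.48 and a C9-C7 bond order of 1.48. Does charge pile up on the diene terminus? C8 bears a charge of -0.28 e on C8 at the reactant end of the path and a charge of -0.25 e on C8 at the transition state. As for the course of the whole path, along the path the bonds change in one stage, and along the path C8-C9 and C6-C7 change together.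

Where along that path does the saddle point stand? Measured by bond order, the two forming bonds have made 35% of their change in bond order on average at the transition state. The blind forecast that the transition state would be central does not hold: the transition state is early.

The energy is left, and before any figure its terms must be fixed: the level is ωB97M-V/def2-TZVP//B3LYP-D3(BJ)/def2-SVP in the gas phase and the energies are given in electronic energy, unless something else is named; a barrier is counted from the reactant at its lowest located minimum. What does the ring closure return? Computed for the whole step is a reaction energy of -39.0 kcal/mol in electronic energy between the separate, relaxed molecules of the two sides at ωB97M-V/def2-TZVP//B3LYP-D3(BJ)/def2-SVP in the gas phase. Does a surrounding medium touch the climb? For the one continuum, going from the gas phase to the SMD (solvation model based on density) continuum model of toluene at B3LYP-D3(BJ)/def2-SVP, in electronic energy, moves the barrier, counted from the reactant at its lowest located minimum, by 0.9 kcal/mol, which counts as about the same. For the other, going from the gas phase to the SMD (solvation model based on density) continuum model of acetonitrile at B3LYP-D3(BJ)/def2-SVP, in electronic energy, moves the barrier, counted from the reactant at its lowest located minimum, by 1.0 kcal/mol, which counts as about the same. How does the height depend on the functional? One answer is a barrier in electronic energy above the reactant at its lowest located minimum at B3LYP-D3(BJ)/def2-SVP in the gas phase that comes to 23.1 kcal/mol. Another is a barrier in electronic energy above the reactant at its lowest located minimum at M06-2X/6-311+G(d,p)//B3LYP-D3(BJ)/def2-SVP in the gas phase that comes to 26.3 kcal/mol. The reference treatment yields a barrier in electronic energy above the reactant at its lowest located minimum at ωB97M-V/def2-TZVP//B3LYP-D3(BJ)/def2-SVP in the gas phase that comes to 28.0 kcal/mol. Against that height, the blind forecast of 27.0 kcal/mol for the barrier in electronic energy above the reactant at its lowest located minimum at ωB97M-V/def2-TZVP//B3LYP-D3(BJ)/def2-SVP in the gas phase lies 1.0 kcal/mol under the calculated value and counts as a hit.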